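Draw the two reactions side by side and the one difference sits at an end of the diene. One diene is `[CH2:3]=[CH:6]/[CH:7]=[CH:5]/C`, the other `[CH2:3]=[CH:6]/[CH:7]=[CH:5]/Br`, and both meet the same chloroquinone, `O=C1[CH:4]=[CH:9]C(=O)C(Cl)=C1`. The methyl member carries a methyl group on C5 and the bromo member carries a bromine there. C5 is itself a reacting atom that gains a bond. On the quinone, the reacting atoms C9 and C4 are the two hydrogen-bearing carbons of one ring double bond, and the chlorine sits on the other carbon-carbon double bond of the ring. Two bonds form: C5-C4 at the substituted end of the diene and C3-C9 at its methylene end. C9-C4, C3-C6 and C7-C5 each drop to a single bond, C6-C7 rises to a double bond, and a new six-membered ring closes.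

The forecaster reasoned that the barrier would depend mainly on how electron-rich the diene is. It reasoned that a methyl group on the diene end would donate mildly and would strengthen the interaction with the empty orbitals of the quinone. The forecaster thought that bromine would pull electron density away and would give back little through its lone pairs. It expected the larger bromine to feel a little more compression near the forming C5-C4 bond. The forecaster expected the methyl member to have the lower barrier, and it guessed how wide the gap would be.

What follows is electronic energy at ωB97M-V/def2-TZVP on geometries from B3LYP-D3(BJ)/def2-SVP in the gas phase wherever nothing else is named, with each barrier counted from the separated molecules. The blind forecast that the methyl member would have the lower barrier holds: the barrier in electronic energy above the separated molecules at ωB97M-V/def2-TZVP//B3LYP-D3(BJ)/def2-SVP in the gas phase for the bromo member, 13.8 kcal/mol, is higher than that for the methyl member, 10.8 kcal/mol. On the size of the gap, the blind forecast of 2.0 kcal/mol for the gap by which the methyl member would lie below the other, both barriers taken in electronic energy above the separated molecules at ωB97M-V/def2-TZVP//B3LYP-D3(BJ)/def2-SVP in the gas phase, came out 1.0 kcal/mol too small, which counts as a hit. Read from one member to the other, the barrier in electronic energy above the separated molecules at ωB97M-V/def2-TZVP//B3LYP-D3(BJ)/def2-SVP in the gas phase of the bromo member lies 3.0 kcal/mol above that of the methyl member.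

Now the transition states. In each member the reacting atoms form a ring of six atoms, and the shape is endo. The bond to ask about next is C5-C4, with the changed group on one of its atoms, and then C3-C9 at the other end of the diene. Bond orders are Wiberg bond orders in the IAO basis, at B3LYP-D3(BJ)/def2-SVP. Set side by side, the two members are about the same in the mean share of their change in bond order that the two forming bonds have made, the share of its change in bond order that C3-C9 has made, the share of its change in bond order that C5-C4 has made and the synchronicity, all at the transition state. Along the path, the transition state is early in both members.

At the product end, the reaction energy in electronic energy between the separate, relaxed molecules of the two sides at ωB97M-V/def2-TZVP//B3LYP-D3(BJ)/def2-SVP in the gas phase for the methyl member, -42.3 kcal/mol, is higher than that for the bromo member, -44.7 kcal/mol. Last comes the pair of barriers from the method behind the geometries: the barrier in electronic energy above the separated molecules at B3LYP-D3(BJ)/def2-SVP in the gas phase for the bromo member, 6.7 kcal/mol, is higher than that for the methyl member, 3.9 kcal/mol.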